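I read the drawing: `OC[C:9](CCC/[CH:6]=[CH:2]/[CH:4]=[CH2:3])=[CH2:8]>>OC[C@@:9]12CCC[C@H:6]1[CH:2]=[CH:4][CH2:3][CH2:8]2`. C9 carries a hydroxymethyl group and a chain of three methylene carbons, and that chain ends at C6. C9 is double-bonded to the terminal C8. C6 is double-bonded to C2, C2 is joined to C4, and C4 is double-bonded to the terminal C3.

The step drawn here, read from left to right, is an intramolecular Diels-Alder reaction.

I mark the changes. C3-C8 forms and C6-C9 forms. C4-C2 rises to a double bond, while C3-C4, C2-C6 and C8-C9 each drop to a single bond. The product has a five-membered ring fused to a six-membered ring. At the saddle point of this path the ring fusion is trans.

How high should the climb be? The forecaster reasoned that neither end was electronically activated. It expected only a weak inductive pull from the hydroxymethyl group on C9. It expected the quaternary centre at C9 and the three-carbon tether to push the barrier up. It expected the tether to pull the barrier down through an entropic advantage paid in the reactant. And the energy of the whole step? The forecaster reasoned that two pi bonds traded for two sigma bonds should run downhill. It expected the fused product with its quaternary centre and ring double bond to temper that release.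

Now I need a number. Unless the sentence names something else, read every energy as electronic energy at ωB97M-V/def2-TZVP on geometries from B3LYP-D3(BJ)/def2-SVP in the gas phase and every barrier as measured from the reactant at its lowest located minimum. For the climb itself, the calculation gives a barrier of 29.1 kcal/mol in electronic energy above the reactant at its lowest located minimum at ωB97M-V/def2-TZVP//B3LYP-D3(BJ)/def2-SVP in the gas phase. The blind forecast of 29.0 kcal/mol for the barrier in electronic energy above the reactant at its lowest located minimum at ωB97M-V/def2-TZVP//B3LYP-D3(BJ)/def2-SVP in the gas phase proved 0.1 kcal/mol too low, which counts as a hit.

The same saddle point has a second starting point, and I take it now: the calculation has a barrier of 26.0 kcal/mol in electronic energy above the minimum at the reactant end of the path at ωB97M-V/def2-TZVP//B3LYP-D3(BJ)/def2-SVP in the gas phase.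

Next I keep the structures and vary the level. The level of the geometries themselves gives a barrier of 24.8 kcal/mol in electronic energy above the reactant at its lowest located minimum at B3LYP-D3(BJ)/def2-SVP in the gas phase. For the basis set, set against B3LYP-D3(BJ)/def2-SVP, B3LYP-D3(BJ)/def2-TZVP//B3LYP-D3(BJ)/def2-SVP raises the barrier, counted from the reactant at its lowest located minimum, by 2.7 kcal/mol; both barriers are in electronic energy in the gas phase. For the functional, set against B3LYP-D3(BJ)/def2-SVP, ωB97X-D/def2-SVP//B3LYP-D3(BJ)/def2-SVP raises the barrier, counted from the reactant at its lowest located minimum, by 3.3 kcal/mol; both barriers are in electronic energy in the gas phase. For functional and basis set in one move, set against B3LYP-D3(BJ)/def2-SVP, ωB97X-D/def2-TZVP//B3LYP-D3(BJ)/def2-SVP raises the barrier, counted from the reactant at its lowest located minimum, by 6.1 kcal/mol; both barriers are in electronic energy in the gas phase.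

Last come the continuum media. At B3LYP-D3(BJ)/def2-SVP, in electronic energy, a conductor-like polarizable continuum model of acetonitrile in place of the gas phase moves the barrier, counted from the reactant at its lowest located minimum, by 0.0 kcal/mol: the two values count as about the same, and at B3LYP-D3(BJ)/def2-SVP, in electronic energy, the SMD (solvation model based on density) continuum model of acetonitrile in place of the gas phase moves the barrier, counted from the reactant at its lowest located minimum, by 0.4 kcal/mol: the two values count as about the same. At B3LYP-D3(BJ)/def2-SVP, in electronic energy, a conductor-like polarizable continuum model of toluene in place of the gas phase moves the barrier, counted from the reactant at its lowest located minimum, by 0.0 kcal/mol: the two values count as about the same, and at B3LYP-D3(BJ)/def2-SVP, in electronic energy, the SMD (solvation model based on density) continuum model of toluene in place of the gas phase moves the barrier, counted from the reactant at its lowest located minimum, by 0.2 kcal/mol: the two values count as about the same.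

Now I look at where the step leads. The step has a -29.6 kcal/mol reaction energy in electronic energy between the minima at the two ends of the path at B3LYP-D3(BJ)/def2-SVP in the gas phase. It has a -33.7 kcal/mol reaction energy in electronic energy between the minima at the two ends of the path at ωB97M-V/def2-TZVP//B3LYP-D3(BJ)/def2-SVP in the gas phase. It also has a -30.7 kcal/mol reaction energy in electronic energy between the reactant and the product, each at its lowest located minimum at ωB97M-V/def2-TZVP//B3LYP-D3(BJ)/def2-SVP in the gas phase. The blind forecast of -35.0 kcal/mol for the reaction energy in electronic energy between the reactant and the product, each at its lowest located minimum at ωB97M-V/def2-TZVP//B3LYP-D3(BJ)/def2-SVP in the gas phase proved 4.3 kcal/mol too low.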